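Groups at the reacting atoms first, read off the drawing: `FC(F)[CH2:1][C:5][Cl:6]>>FC(F)/[CH:1]=[CH:5]\[Cl:6]`. The step drawn here, read from left to right, is a 1,2-shift of hydrogen in a singlet carbene.

Left side, atom by atom. The molecule is a chain of three carbons. One end is a difluoromethyl group: a single carbon with two fluorines and one hydrogen, none of them labelled. That group sits on C1. C1 is a methylene carbon, with four bonds as drawn: one to the difluoromethyl carbon, one to C5, one to H1, one to a second hydrogen that has no label. C5 is the carbene carbon. It has two neighbours as drawn, C1 and Cl6, and no hydrogen on it. So the chlorine sits directly on a reacting atom, and the two fluorines sit on the neighbour of C1, off the reacting atoms. Neither side of the drawing has a ring or a formal charge. The atoms are the same on both sides: one molecule goes in and one molecule comes out.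

Now the bonds. The atom to watch is H1, which starts on C1. H1-C1 breaks and H1-C5 forms in the same step, so H1 passes between two directly bonded carbons. No carbon-carbon bond forms or breaks, and the chain of three carbons stays intact. Cl6 stays on C5, while the difluoromethyl group and the unnamed hydrogen stay on C1.

What is new on the right is the alkene: C1-C5 rises to a double bond, drawn cis, with the difluoromethyl group and Cl6 on the same side of it. C1 now bears one hydrogen, and C5 bears the former H1 and Cl6.

In this class one molecule passes through the saddle point; level, geometries and harmonic frequencies: B3LYP-D3(BJ)/def2-SVP; an ideal gas, 298.15 K, 1 atm; barriers count from the reactant at its lowest located minimum. The Gibbs free energy of activation is the electronic barrier plus the changes in zero-point energy and thermal enthalpy, plus the entropy term, which is minus the temperature times the change in entropy. In electronic energy 13.7 kcal/mol, in free energy 11.8 kcal/mol: this reaction's correction comes to -1.9 kcal/mol. 117 reactions of the class are counted: their median correction is -1.6 kcal/mol, and four of five run from -2.6 kcal/mol to -0.8 kcal/mol; here it lies inside that range. Taking 1.6 kcal/mol off the electronic barrier of each of these reactions gave the one in free energy to within 1.0 kcal/mol in at least four cases in five: the margin to keep. 13.7 kcal/mol less 1.6 kcal/mol leaves 12.1 kcal/mol; computed: 11.8 kcal/mol; the gap, 0.3 kcal/mol, lies inside the margin.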